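Note to self on what the forecaster had to work with: the two drawn molecules, the list of bonds that change, the level and medium, and the question. It saw no energy, no optimised geometry, no charge.

The drawn reaction is `[CH:6]#[N+:7][NH-:5].CC(=O)O[C:8]1=[CH:4]CCC1>>CC(=O)O[C@:8]12CCC[C@H:4]1[NH:5][N:7]=[CH:6]2`. To fix names, partner A is `[CH:6]#[N+:7][NH-:5]`, which bears N5, C6 and N7, and partner B is `CC(=O)O[C:8]1=[CH:4]CCC1`, which bears C4 and C8. Reading the structures: partner A is a chain of three heavy atoms, C6, N7 and N5, with a formal plus on N7 and a formal minus on N5. Partner B is a five-membered carbocycle with one double bond, C8-C4, and the acetate oxygen sits on C8. C6-C8 forms and N5-C4 forms, so a second five-membered ring is fused onto the carbocycle across C8 and C4. C8-C4 drops to a single bond in the drawing, and C6-N7 drops from a triple to a double bond.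

Now the forecast. The forecaster pictured both new bonds closing in a single step. The forecaster reasoned that the nitrogen end of the three-atom chain would be its nucleophilic end and the carbon end its electrophilic end. In the forecaster's view the ester oxygen should push density onto the ring carbon remote from it, which would make that carbon the nucleophilic one of the double bond. The forecaster concluded that this pairing would put like ends against like ends, so it expected the stabilisation from charge transfer to be missing. It also expected the carbon that carries the ester group to be the harder site to approach. From that the forecaster expected a barrier above what the unsubstituted case would show, but it thought the small and reactive three-atom partner should keep the climb from getting out of hand. On geometry, the forecaster argued that neither new bond would have an electronic advantage, so the two should develop about evenly. It guessed that the carbon-carbon contact would still be a shade the shorter of the two. The forecaster judged that both contacts would be long against the finished bonds, so the saddle point should be early.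

On to the calculation, geometry before energy. The optimised saddle point has the reacting atoms in a ring of five, with a single imaginary frequency of 443i cm-1. For the carbon-carbon contact it shows C6-C8 measuring 2.32 Å at the transition state. The forecast of 2.22 Å for C6-C8 came out 0.10 Å too short, which counts as a hit. The carbon-nitrogen contact comes next, with N5-C4 measuring 2.34 Å. On that distance, the forecast of 2.35 Å for N5-C4 came out 0.01 Å too long, which counts as a hit. For reference, the finished ring has C6-C8 measuring 1.51 Å at the product end of the path and N5-C4 measuring 1.47 Å.

How far have the bonds come? One convention to write down: the charges are IAO charges and the bond orders are of Wiberg's kind, in the IAO basis, at B3LYP-D3(BJ)/def2-SVP. With that, C6-C8 has made 26% of its change in bond order at the transition state, and N5-C4 has made 25% of its change in bond order. The computed path also gives a synchronicity of 0.99 at the transition state. As for where the saddle point lies on the way, the blind forecast that the transition state would be early holds: the saddle point is early.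

Energies need their convention too: unless something else is named, an energy here is an electronic energy at M06-2X/def2-TZVP on geometries from B3LYP-D3(BJ)/def2-SVP in the gas phase, and a barrier is counted from the separated molecules. The split into parts is available at the geometry level only: the 13.1 kcal/mol of electronic energy to distort partner A, the 7.2 kcal/mol of electronic energy to distort partner B and the electronic interaction energy of -15.5 kcal/mol between them add up to the barrier of 4.8 kcal/mol in electronic energy above the separated molecules at B3LYP-D3(BJ)/def2-SVP in the gas phase. The product side comes out with a -67.1 kcal/mol reaction energy in electronic energy between the separate, relaxed molecules of the two sides at M06-2X/def2-TZVP//B3LYP-D3(BJ)/def2-SVP in the gas phase. Finally the climb itself, for which the calculation finds a 9.6 kcal/mol barrier in electronic energy above the separated molecules at M06-2X/def2-TZVP//B3LYP-D3(BJ)/def2-SVP in the gas phase. Against that number, the blind forecast of 14.0 kcal/mol for the barrier in electronic energy above the separated molecules at M06-2X/def2-TZVP//B3LYP-D3(BJ)/def2-SVP in the gas phase came out 4.4 kcal/mol too high.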